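`C[S:9]C.O=[N+]([O-])c1ccc([CH2:6][Cl:2])cc1`

The sulfur S9 of `CSC` carries two methyl groups and nothing else. C6 of `O=[N+]([O-])c1ccc([CH2:6][Cl:2])cc1` is a methylene carbon bearing the chlorine Cl2 and a benzene ring, and a nitro group sits on that ring straight across from C6. The step as drawn is `C[S:9]C.O=[N+]([O-])c1ccc([CH2:6][Cl:2])cc1>>C[S+:9](C)[CH2:6]c1ccc([N+](=O)[O-])cc1.[Cl-:2]`. The S9-C6 bond forms and the C6-Cl2 bond breaks. Left of the arrow both molecules are neutral overall; right of it S9 carries a positive charge and Cl2 stands alone as an anion.

The step drawn here, read from left to right, is a bimolecular alkylation of a sulfide by an alkyl halide to a sulfonium salt.

From these structures the forecaster reasoned that the benzylic position should help, since the ring could share the electrons of the transition state. It argued that the para nitro group would change the barrier only slightly. The forecaster thought sulfur a good soft match for the benzylic carbon, but it reasoned that a neutral sulfide should be a weaker nucleophile than an amine of similar size. The forecaster pictured two neutral molecules ending as a pair of ions that the polar continuum would have to stabilize. It reasoned that a small hard chloride would be only partly stabilized by that continuum. It judged the carbon-chlorine bond to be stronger than the new carbon-sulfur bond. The forecaster concluded that the reaction should be uphill from the separated molecules.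

Now for the height of the climb. Energies are given in electronic energy at ωB97M-V/def2-TZVP//B3LYP-D3(BJ)/ma-def2-SVP (with p functions on hydrogen) in a conductor-like polarizable continuum model of acetonitrile, unless something else is named, and a barrier is counted from the separated molecules; the geometries were optimised in that medium too.

The calculation finds a barrier in electronic energy above the separated molecules at ωB97M-V/def2-TZVP//B3LYP-D3(BJ)/ma-def2-SVP (with p functions on hydrogen) in a conductor-like polarizable continuum model of acetonitrile that comes to 17.4 kcal/mol. On the climb itself, the blind forecast of 22.0 kcal/mol for the barrier in electronic energy above the separated molecules at ωB97M-V/def2-TZVP//B3LYP-D3(BJ)/ma-def2-SVP (with p functions on hydrogen) in a conductor-like polarizable continuum model of acetonitrile came out 4.6 kcal/mol too high.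

That figure is the bare electronic energy, the first of several ways to quote this one saddle point. Zero-point energy is the vibrational energy that a molecule keeps even at the bottom of its well. With that term included, the saddle point stands at a barrier in electronic energy with zero-point energy above the separated molecules at ωB97M-V/def2-TZVP//B3LYP-D3(BJ)/ma-def2-SVP (with p functions on hydrogen) in a conductor-like polarizable continuum model of acetonitrile that comes to 17.4 kcal/mol. Enthalpy comes next, with a barrier in enthalpy above the separated molecules at ωB97M-V/def2-TZVP//B3LYP-D3(BJ)/ma-def2-SVP (with p functions on hydrogen) in a conductor-like polarizable continuum model of acetonitrile that comes to 17.6 kcal/mol. Free energy is the next kind, and there the calculation has a barrier in free energy (harmonic, 1 atm) above the separated molecules at ωB97M-V/def2-TZVP//B3LYP-D3(BJ)/ma-def2-SVP (with p functions on hydrogen) in a conductor-like polarizable continuum model of acetonitrile that comes to 28.5 kcal/mol. Going from electronic energy to free energy (harmonic, 1 atm) at B3LYP-D3(BJ)/ma-def2-SVP (with p functions on hydrogen) in a conductor-like polarizable continuum model of acetonitrile raises the barrier, counted from the separated molecules, by 11.1 kcal/mol. The treatment of the low modes is a further choice, and it yields a barrier in free energy (low modes after Grimme, 1 atm) above the separated molecules at ωB97M-V/def2-TZVP//B3LYP-D3(BJ)/ma-def2-SVP (with p functions on hydrogen) in a conductor-like polarizable continuum model of acetonitrile that comes to 29.4 kcal/mol. A change of standard state brings a barrier in free energy (harmonic, 1 M) above the separated molecules at ωB97M-V/def2-TZVP//B3LYP-D3(BJ)/ma-def2-SVP (with p functions on hydrogen) in a conductor-like polarizable continuum model of acetonitrile that comes to 26.6 kcal/mol. With both choices made, the figure is a barrier in free energy (low modes after Grimme, 1 M) above the separated molecules at ωB97M-V/def2-TZVP//B3LYP-D3(BJ)/ma-def2-SVP (with p functions on hydrogen) in a conductor-like polarizable continuum model of acetonitrile that comes to 27.5 kcal/mol.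

Everything so far counts from the separated molecules. The path itself starts at the complex of the two partners, a minimum of its own. From that zero the calculation has a barrier in electronic energy above the complex of the two partners at ωB97M-V/def2-TZVP//B3LYP-D3(BJ)/ma-def2-SVP (with p functions on hydrogen) in a conductor-like polarizable continuum model of acetonitrile that comes to 21.6 kcal/mol. In free energy the saddle point stands at a barrier in free energy (harmonic, 1 atm) above the complex of the two partners at ωB97M-V/def2-TZVP//B3LYP-D3(BJ)/ma-def2-SVP (with p functions on hydrogen) in a conductor-like polarizable continuum model of acetonitrile that comes to 22.4 kcal/mol.

How far apart do the two zeros lie? Counted from the complex of the two partners the barrier in electronic energy at B3LYP-D3(BJ)/ma-def2-SVP (with p functions on hydrogen) in a conductor-like polarizable continuum model of acetonitrile is 5.7 kcal/mol higher than counted from the separated molecules. One caution: in a basis of this size each partner borrows the other's basis functions once the two are close, which lowers the complex and the transition state by a few kcal/mol against the separated molecules (basis-set superposition).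

Now to where the step leads. The path has a -5.1 kcal/mol reaction energy in electronic energy between the minima at the two ends of the path at ωB97M-V/def2-TZVP//B3LYP-D3(BJ)/ma-def2-SVP (with p functions on hydrogen) in a conductor-like polarizable continuum model of acetonitrile. It also shows a -8.5 kcal/mol reaction energy in electronic energy between the minima at the two ends of the path at B3LYP-D3(BJ)/ma-def2-SVP (with p functions on hydrogen) in a conductor-like polarizable continuum model of acetonitrile. The step has a -1.5 kcal/mol reaction energy in electronic energy between the separate, relaxed molecules of the two sides at ωB97M-V/def2-TZVP//B3LYP-D3(BJ)/ma-def2-SVP (with p functions on hydrogen) in a conductor-like polarizable continuum model of acetonitrile. The blind forecast of 4.0 kcal/mol for the reaction energy in electronic energy between the separate, relaxed molecules of the two sides at ωB97M-V/def2-TZVP//B3LYP-D3(BJ)/ma-def2-SVP (with p functions on hydrogen) in a conductor-like polarizable continuum model of acetonitrile came out 5.5 kcal/mol too high.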